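`FC(F)(F)[C:3]#[N+:2][O-:1].COC(=O)[C:9](SC)=[CH2:8]`

Let us start with the bonds that have to be made: C3-C9 forms and O1-C8 forms. These two new bonds join `FC(F)(F)[C:3]#[N+:2][O-:1]` to `COC(=O)[C:9](SC)=[CH2:8]` and give `COC(=O)[C@@:9]1(SC)[C:3](C(F)(F)F)=[N:2][O:1][CH2:8]1`. Look at what each atom carries. C3 bears the trifluoromethyl group and is triply bonded to N2, which carries a formal positive charge. O1 sits on N2 with a formal negative charge. In the alkene, C9 holds both the methylthio group and the ester group, while C8 is a plain methylene end.

What happens to the bonds already there? C3-N2 drops to a double bond. C9-C8 drops to a single bond. The product holds a ring of five atoms, made of O1, N2, C3, C9 and C8, and the formal charges on N2 and O1 are gone.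

So you have questions to carry along the path. Where on the way from reactants to product does the transition state lie? How long are the two new bonds there? Which of them has come further? And how high is the climb?

Two conventions come in now, since you need them for every number that follows. One concerns the bonds: by bond order is meant the Wiberg bond order in the IAO basis. The other concerns the energies: what follows is electronic energy at B3LYP-D3(BJ)/def2-SVP in the gas phase wherever nothing else is named, with each barrier counted from the complex of the two partners.

Now walk the path from the reactant end. How many stages does it have? In the calculation, the path has a single stage. Where is the top? You find that the transition state lies at 35% of the stretch of the path in which the bonds change. At that place the reacting atoms form a ring of five atoms, with the ester carbonyl group s-cis to the reacting C9-C8 double bond. Keep your eye on the two gaps that are closing, one at each end of the alkene, and read off length and bond order for each: 35% into the stretch of the path in which the bonds change, the electronic energy at B3LYP-D3(BJ)/def2-SVP in the gas phase stands at 17.9 kcal/mol above the complex of the two partners; C3-C9 is 2.24 Å long (bond order 0.28), O1-C8 is 2.22 Å long (0.27).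

How does that place rank on the scale of bond change? Judged by how far the bond changes have come, the transition state is early. And which of the two new bonds has come further there? The computed bond orders say that O1-C8 and C3-C9 are about equally far along at the transition state.

How high is the climb, then? The path's own top corresponds to a 17.9 kcal/mol barrier in electronic energy above the complex of the two partners at B3LYP-D3(BJ)/def2-SVP in the gas phase. A single-point energy on the same geometries yields a 20.1 kcal/mol barrier in electronic energy above the complex of the two partners at ωB97M-V/def2-TZVP//B3LYP-D3(BJ)/def2-SVP in the gas phase.

Now move on past the top, toward the product end. Look again at the same two contacts, C3-C9 and O1-C8, and at the energy beside them. What do they look like close to the end of the stretch? Here is the molecule as the ring closes: 98% into the stretch of the path in which the bonds change, the electronic energy at B3LYP-D3(BJ)/def2-SVP in the gas phase stands at 25.6 kcal/mol below the complex of the two partners; C3-C9 is 1.62 Å long (bond order 0.91), O1-C8 is 1.57 Å long (0.87).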